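`Br[c:8]1[cH:7][cH:1]o[cH:6]1.C[C:2](C=O)=[CH2:3]`

The bonds change within a ring of six reacting atoms: C1, C7, C8 and C6 of the furan `Brc1ccoc1`, and C2 and C3 of the enal `C=C(C)C=O`. Read from the labelled reaction `Br[c:8]1[cH:7][cH:1]o[cH:6]1.C[C:2](C=O)=[CH2:3]>>C[C@:2]1(C=O)[C@@H:1]2O[C@@H:6]([C:8](Br)=[CH:7]2)[CH2:3]1`, two new bonds close this ring. C1-C2 forms at the alkene carbon that bears the methyl and aldehyde groups, and C6-C3 forms at the methylene end. Inside the furan, C1-C7 and C8-C6 each drop to a single bond, while C7-C8 rises to a double bond that keeps the bromine on C8. C2-C3 drops to a single bond as well. The product `C[C@@]1(C=O)C[C@H]2O[C@@H]1C=C2Br` is an oxygen-bridged bicycle. The transition state located for it is endo, with the enal s-cis.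

One saddle point, then, but how high is it? Which quantity is meant when its barrier is quoted, and how does the figure move with the kind of energy and with the level of theory?

A convention comes first: what follows is electronic energy at ωB97M-V/def2-TZVP on geometries from B3LYP-D3(BJ)/def2-SVP in the gas phase wherever nothing else is named, with each barrier counted from the separated molecules. On that footing the calculation yields a 20.0 kcal/mol barrier in electronic energy above the separated molecules at ωB97M-V/def2-TZVP//B3LYP-D3(BJ)/def2-SVP in the gas phase.

The kind of energy is varied next, on the same stationary points. With vibrational corrections at absolute zero, going from electronic energy to electronic energy with zero-point energy at B3LYP-D3(BJ)/def2-SVP in the gas phase raises the barrier, counted from the separated molecules, by 1.3 kcal/mol. For the thermal step, going from electronic energy to enthalpy at B3LYP-D3(BJ)/def2-SVP in the gas phase moves the barrier, counted from the separated molecules, by 0.7 kcal/mol, which counts as about the same. The corresponding value is a 20.7 kcal/mol barrier in enthalpy above the separated molecules at ωB97M-V/def2-TZVP//B3LYP-D3(BJ)/def2-SVP in the gas phase. The step to free energy is of another size: going from electronic energy to free energy (harmonic, 1 atm) at B3LYP-D3(BJ)/def2-SVP in the gas phase raises the barrier, counted from the separated molecules, by 14.7 kcal/mol. The computed result is a 34.7 kcal/mol barrier in free energy (harmonic, 1 atm) above the separated molecules at ωB97M-V/def2-TZVP//B3LYP-D3(BJ)/def2-SVP in the gas phase. When the low modes are treated differently, the same saddle point stands at a 35.1 kcal/mol barrier in free energy (low modes after Grimme, 1 atm) above the separated molecules at ωB97M-V/def2-TZVP//B3LYP-D3(BJ)/def2-SVP in the gas phase.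

The level of theory is the second variable. In this comparison, keeping the structures of the saddle point and of the minima on both sides as B3LYP-D3(BJ)/def2-SVP gave them, the barrier in electronic energy above the separated molecules in the gas phase is 14.0 kcal/mol at B3LYP-D3(BJ)/def2-SVP, 16.1 kcal/mol at M06-2X/6-31G(d), 11.2 kcal/mol at PBE0-D3(BJ)/def2-SVP, 21.1 kcal/mol at ωB97X-D/def2-TZVP and 20.0 kcal/mol at ωB97M-V/def2-TZVP. Set against the geometry's own level, going from B3LYP-D3(BJ)/def2-SVP to PBE0-D3(BJ)/def2-SVP//B3LYP-D3(BJ)/def2-SVP, in electronic energy in the gas phase, lowers the barrier, counted from the separated molecules, by 2.8 kcal/mol. In the other direction, going from B3LYP-D3(BJ)/def2-SVP to M06-2X/6-31G(d)//B3LYP-D3(BJ)/def2-SVP, in electronic energy in the gas phase, raises the barrier, counted from the separated molecules, by 2.1 kcal/mol. For the range-separated functional with the triple-zeta basis, going from B3LYP-D3(BJ)/def2-SVP to ωB97X-D/def2-TZVP//B3LYP-D3(BJ)/def2-SVP, in electronic energy in the gas phase, raises the barrier, counted from the separated molecules, by 7.1 kcal/mol. These figures describe one set of geometries and carry no ranking of the methods.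

There remains the standard state. For a dissolved species the standard state is a fixed reference concentration of one mole per litre, in place of the reference pressure used for a gas. With Grimme's handling of the low modes, the figure referred to that concentration is a 33.2 kcal/mol barrier in free energy (low modes after Grimme, 1 M) above the separated molecules at ωB97M-V/def2-TZVP//B3LYP-D3(BJ)/def2-SVP in the gas phase. The harmonic counterpart is a 32.8 kcal/mol barrier in free energy (harmonic, 1 M) above the separated molecules at ωB97M-V/def2-TZVP//B3LYP-D3(BJ)/def2-SVP in the gas phase.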